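`C[N:5](O)/[C:3](O)=[N:8]\[CH2:2]C`

N5 carries a methyl group and a hydroxy group, C3 carries a hydroxy group, and C2, the methylene end of an ethyl group, sits on N8: `C[N:5](O)/[C:3](O)=[N:8]\[CH2:2]C>>C[N:5](O)[CH2:2]C.O[C:3]#[N:8]`. C3 is joined to N5 by a single bond and to N8 by a double bond. C2-N5 forms, while C2-N8 and N5-C3 break. C3-N8 rises to the triple bond of the cyano group. The ethyl group thus passes from N8 to N5. At the transition state the reacting atoms form a ring of four atoms.

What should such a shift cost, and in what sequence should the bonds move? The forecaster reasoned that geometry would force N5 to approach C2 from the same side as the departing N8. It concluded that no backside displacement would be possible. It pictured the migrating carbon passing through a state bridged between the two nitrogens. It expected the barrier to be set by that crossing. The forecaster expected C2-N8 to lengthen first, since loosening that bond should let C2 swing toward N5. It expected C2-N5 to close behind it and N5-C3 to give way last. The forecaster judged that the transition state should be central for the migration, because it should sit at the alkyl transfer. It expected two stages on the path, migration and then fragmentation.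

For what comes now, energies are given in electronic energy at B3LYP-D3(BJ)/def2-SVP in the gas phase, unless something else is named, and a barrier is counted from the minimum at the reactant end of the path. In the same way, charges are IAO charges and bond orders are Wiberg bond orders in the IAO basis.

How high is the barrier? The climb comes out as a barrier in electronic energy above the minimum at the reactant end of the path at B3LYP-D3(BJ)/def2-SVP in the gas phase that comes to 83.5 kcal/mol. Beside it stands a barrier in electronic energy above the minimum at the reactant end of the path at ωB97M-V/def2-TZVP//B3LYP-D3(BJ)/def2-SVP in the gas phase that comes to 85.6 kcal/mol. The blind forecast of 52.0 kcal/mol for the barrier in electronic energy above the minimum at the reactant end of the path at B3LYP-D3(BJ)/def2-SVP in the gas phase lies 31.5 kcal/mol under the calculated value.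

Where does the transition state lie? The transition state comes at 33% of the stretch of the path in which the bonds change. The blind forecast that the transition state would be central does not hold: judged by how far the bond changes have come, the transition state is early.

Do the bonds change together or one after the other? Along the path C2-N8 changes before N5-C3, and along the path C2-N5 changes before N5-C3. The blind forecast that C2-N8 would change before C2-N5 along the path has the numbers leaning its way: the bond orders given below put C2-N8 ahead, though the lead is not wide enough on every measure for a firm call.

How many stages does the path run through? The forecast that the path would run in two stages does not hold: the path runs in one stage.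

The bond to watch now is N5-C3. At 50% of the stretch of the path in which the bonds change the electronic energy at B3LYP-D3(BJ)/def2-SVP in the gas phase is 67.5 kcal/mol above the minimum at the reactant end of the path, with C2-N5 at 1.86 Å (bond order 0.75), C2-N8 at 2.54 Å (0.04), N5-C3 at 1.54 Å (0.75).

N5-C3 stays the bond to look at. At 99% of that stretch the energy is 28.4 kcal/mol, with C2-N5 at 1.46 Å (bond order 0.98), C2-N8 at 3.14 Å (0.00), N5-C3 at 2.20 Å (0.16).

The point at 99% of that stretch is not the path's end: its energy stands 5.2 kcal/mol above the minimum at the product end of the path. The calculation gives a reaction energy of 23.2 kcal/mol in electronic energy between the minima at the two ends of the path at B3LYP-D3(BJ)/def2-SVP in the gas phase.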